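The question is how high the barrier of the step `CC(=O)c1ccc([N+:5]([C-:1](C)[CH:7]=[CH2:2])=[CH2:8])cc1>>CC(=O)c1ccc([N:5]2[C:1](C)=[CH:7][CH2:2][CH2:8]2)cc1` is, and what becomes of that number when the level of theory changes.

Start with the groups around the reacting atoms. N5 carries a formal positive charge and an aryl ring with an acetyl group para to the nitrogen. The same nitrogen is double-bonded to C8, a methylene end with nothing else on it. Next to N5 stands C1, which carries the formal negative charge, a methyl group and a vinyl group. That vinyl group is built from C7 and C2, and C2 is its methylene end. The chain thus runs C8, N5, C1, C7, C2, with a bare methylene carbon at each terminus.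

The drawn product holds a five-membered ring and no formal charges. One new bond forms, C8-C2. N5-C8 drops to a single bond, C7-C2 drops to a single bond, and C1-C7 rises to a double bond. The methyl group stays on C1, and the aryl ring stays on N5.

The step drawn here, read from left to right, is a 1,5-electrocyclisation of a C-vinyl azomethine ylide.

Three things are open. How high is the saddle point between these two ends? What do other levels make of the same structures? Where does the path end?

What follows is electronic energy at ωB97M-V/def2-TZVP on geometries from B3LYP-D3(BJ)/def2-SVP in the gas phase, with each barrier counted from the reactant at its lowest located minimum, wherever nothing else is named.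

The step faces a 9.6 kcal/mol barrier at ωB97M-V/def2-TZVP//B3LYP-D3(BJ)/def2-SVP in the gas phase, in electronic energy, above the reactant at its lowest located minimum.

Now the structures stay fixed and the energy alone is worked out anew. With the saddle point and the minima on both sides kept as optimised at B3LYP-D3(BJ)/def2-SVP, the barrier in electronic energy above the reactant at its lowest located minimum in the gas phase comes to 10.7 kcal/mol at B3LYP-D3(BJ)/def2-SVP, 9.9 kcal/mol at B3LYP/6-31G(d), 11.5 kcal/mol at M06-2X/def2-TZVP, 10.1 kcal/mol at ωB97X-D/6-311+G(d,p) and 9.6 kcal/mol at ωB97M-V/def2-TZVP.

How does each of these compare with the level that produced the geometries? Taking the levels in turn, set against B3LYP-D3(BJ)/def2-SVP, B3LYP/6-31G(d)//B3LYP-D3(BJ)/def2-SVP moves the barrier, counted from the reactant at its lowest located minimum, by 0.8 kcal/mol: the two values count as about the same; both barriers are in electronic energy in the gas phase. Turning to the next level, set against B3LYP-D3(BJ)/def2-SVP, M06-2X/def2-TZVP//B3LYP-D3(BJ)/def2-SVP moves the barrier, counted from the reactant at its lowest located minimum, by 0.8 kcal/mol: the two values count as about the same; both barriers are in electronic energy in the gas phase. For the remaining one, set against B3LYP-D3(BJ)/def2-SVP, ωB97X-D/6-311+G(d,p)//B3LYP-D3(BJ)/def2-SVP moves the barrier, counted from the reactant at its lowest located minimum, by 0.6 kcal/mol: the two values count as about the same; both barriers are in electronic energy in the gas phase.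

What remains is the far end of the path, the five-membered ring.

The path closes with a -48.9 kcal/mol reaction energy at B3LYP-D3(BJ)/def2-SVP in the gas phase, in electronic energy, between the minima at the two ends of the path. The step carries a -54.0 kcal/mol reaction energy at ωB97M-V/def2-TZVP//B3LYP-D3(BJ)/def2-SVP in the gas phase, in electronic energy, between the minima at the two ends of the path.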